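`C[C@@:2]1(C(F)(F)F)[CH2:6][C:8](=O)[O:7]1`

A: On C2 of `C[C@@:2]1(C(F)(F)F)[CH2:6][C:8](=O)[O:7]1` sit a methyl group and a trifluoromethyl group. Its ring neighbour C6 is a methylene, and C8 carries the carbonyl oxygen. The drawn molecule is a four-membered cyclic ester.

B: What has to happen to it?

A: C6-C2 breaks and O7-C8 breaks. C2-O7 rises to a double bond and C6-C8 rises to a double bond. The fragments are `CC(=O)C(F)(F)F` and `C=C=O`.

B: How high would one expect the barrier to be?

A: The forecaster pictured positive character on C2 and negative character on O7. It reasoned that the trifluoromethyl group would disfavour that positive character. It also thought that the weakened carbonyl pi bond of the ketone would push the barrier up. The barrier was expected to stand above that of a ring with two simple alkyl groups on C2.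

B: And the energy of the whole step?

A: The forecaster argued that the ketene would be a high-energy product and the ketone a destabilised one. It concluded that the step would cost energy.

B: So what does the calculation say?

A: For what follows, barriers are counted from the reactant at its lowest located minimum; unless something else is named they are given in electronic energy, in the gas phase, at ωB97M-V/def2-TZVP//B3LYP-D3(BJ)/def2-SVP. The calculation arrives at a barrier of 59.0 kcal/mol in electronic energy above the reactant at its lowest located minimum at ωB97M-V/def2-TZVP//B3LYP-D3(BJ)/def2-SVP in the gas phase. The blind forecast of 45.0 kcal/mol for the barrier in electronic energy above the reactant at its lowest located minimum at ωB97M-V/def2-TZVP//B3LYP-D3(BJ)/def2-SVP in the gas phase lies 14.0 kcal/mol under the calculated value. For the fragmentation it has a reaction energy of 33.9 kcal/mol in electronic energy between the separate, relaxed molecules of the two sides at ωB97M-V/def2-TZVP//B3LYP-D3(BJ)/def2-SVP in the gas phase. The blind forecast of 12.0 kcal/mol for the reaction energy in electronic energy between the separate, relaxed molecules of the two sides at ωB97M-V/def2-TZVP//B3LYP-D3(BJ)/def2-SVP in the gas phase lies 21.9 kcal/mol under the calculated value.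

B: That barrier is an electronic energy. Which other kinds are there?

A: With zero-point energy included, the figure is a barrier of 56.0 kcal/mol in electronic energy with zero-point energy above the reactant at its lowest located minimum at ωB97M-V/def2-TZVP//B3LYP-D3(BJ)/def2-SVP in the gas phase. For the enthalpy, the value is a barrier of 56.4 kcal/mol in enthalpy above the reactant at its lowest located minimum at ωB97M-V/def2-TZVP//B3LYP-D3(BJ)/def2-SVP in the gas phase.

B: And the free energy of activation?

A: The free energy of activation is the free energy of the saddle point minus that of the reactant, at a chosen temperature and standard state. The harmonic treatment yields a barrier of 55.5 kcal/mol in free energy (harmonic, 1 atm) above the reactant at its lowest located minimum at ωB97M-V/def2-TZVP//B3LYP-D3(BJ)/def2-SVP in the gas phase. Its partner at the molar standard state is a barrier of 55.5 kcal/mol in free energy (harmonic, 1 M) above the reactant at its lowest located minimum at ωB97M-V/def2-TZVP//B3LYP-D3(BJ)/def2-SVP in the gas phase. Treating the low modes after Grimme yields a barrier of 55.4 kcal/mol in free energy (low modes after Grimme, 1 atm) above the reactant at its lowest located minimum at ωB97M-V/def2-TZVP//B3LYP-D3(BJ)/def2-SVP in the gas phase. The molar counterpart is a barrier of 55.4 kcal/mol in free energy (low modes after Grimme, 1 M) above the reactant at its lowest located minimum at ωB97M-V/def2-TZVP//B3LYP-D3(BJ)/def2-SVP in the gas phase.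

B: And at the level of the geometry itself?

A: Going from electronic energy to free energy (low modes after Grimme, 1 M) at B3LYP-D3(BJ)/def2-SVP in the gas phase lowers the barrier, counted from the reactant at its lowest located minimum, by 3.5 kcal/mol.

B: What do other levels make of the same geometries?

A: The barrier in electronic energy above the reactant at its lowest located minimum in the gas phase, always with the saddle point and the minima on both sides as optimised at B3LYP-D3(BJ)/def2-SVP, comes to 55.9 kcal/mol at B3LYP-D3(BJ)/def2-SVP, 58.9 kcal/mol at M06-2X/def2-TZVP, 61.8 kcal/mol at PBE0-D3(BJ)/def2-SVP, 60.6 kcal/mol at ωB97X-D/6-311+G(d,p) and 59.0 kcal/mol at ωB97M-V/def2-TZVP.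

B: Counted against the level of the geometry?

A: Going from B3LYP-D3(BJ)/def2-SVP to M06-2X/def2-TZVP//B3LYP-D3(BJ)/def2-SVP, in electronic energy in the gas phase, raises the barrier, counted from the reactant at its lowest located minimum, by 3.0 kcal/mol. Going from B3LYP-D3(BJ)/def2-SVP to ωB97X-D/6-311+G(d,p)//B3LYP-D3(BJ)/def2-SVP, in electronic energy in the gas phase, raises the barrier, counted from the reactant at its lowest located minimum, by 4.7 kcal/mol. Going from B3LYP-D3(BJ)/def2-SVP to PBE0-D3(BJ)/def2-SVP//B3LYP-D3(BJ)/def2-SVP, in electronic energy in the gas phase, raises the barrier, counted from the reactant at its lowest located minimum, by 6.0 kcal/mol.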